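`C1COC([C:9]2=[CH:1][C@H:2]3O[C@@H:6]2[CH:7]=[CH:3]3)O1`

Let us start with what the drawing gives us. C9 carries the dioxolane ring through its acetal carbon, and C9 is double-bonded to C1, which bears one hydrogen. C2 and C6 are the bridgeheads, bridged by one oxygen, and C7 and C3 hold the other ring double bond. We write the step on the board: `C1COC([C:9]2=[CH:1][C@H:2]3O[C@@H:6]2[CH:7]=[CH:3]3)O1>>o1[cH:6][cH:7][cH:3][cH:2]1.C1COC([C:9]#[CH:1])O1`.

The step drawn here, read from left to right, is a retro-Diels-Alder loss of an alkyne from a 7-oxanorbornadiene to a furan.

Reading across the arrow, we see C6-C9 and C2-C1 break. The ring with the oxygen bridge becomes a furan, and the dioxolane leaves on an alkyne.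

How high should this climb be? The forecaster reasoned that the one-atom oxygen bridge pins C2 and C6 tightly. It expected that tension to ease as the two bonds lengthen. It also expected the furan ring and the new triple bond to make the cleavage comparatively easy. The barrier should then be comparatively low. For the overall balance, the forecaster reasoned that the eased tension and the furan ring would repay the two lost sigma bonds only in part. The step should therefore remain uphill in electronic energy.

Now we need a number. For everything that comes next, barriers are counted from the minimum at the reactant end of the path; unless something else is named they are given in electronic energy, in the gas phase, at ωB97M-V/def2-TZVP//B3LYP-D3(BJ)/def2-SVP. The calculation gives the saddle point a 41.1 kcal/mol barrier in electronic energy above the minimum at the reactant end of the path at ωB97M-V/def2-TZVP//B3LYP-D3(BJ)/def2-SVP in the gas phase. Concerning the height of that climb, the blind forecast of 28.0 kcal/mol for the barrier in electronic energy above the minimum at the reactant end of the path at ωB97M-V/def2-TZVP//B3LYP-D3(BJ)/def2-SVP in the gas phase came out 13.1 kcal/mol too low.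

Let us walk through the kinds of energy, starting from that bare electronic value. Zero-point energy is the vibrational energy that every molecule retains even at absolute zero. With it included, the climb stands as a 38.5 kcal/mol barrier in electronic energy with zero-point energy above the minimum at the reactant end of the path at ωB97M-V/def2-TZVP//B3LYP-D3(BJ)/def2-SVP in the gas phase. Enthalpy gives us a 39.1 kcal/mol barrier in enthalpy above the minimum at the reactant end of the path at ωB97M-V/def2-TZVP//B3LYP-D3(BJ)/def2-SVP in the gas phase. The harmonic treatment of free energy gives a 37.7 kcal/mol barrier in free energy (harmonic, 1 atm) above the minimum at the reactant end of the path at ωB97M-V/def2-TZVP//B3LYP-D3(BJ)/def2-SVP in the gas phase. With the low modes treated after Grimme we write a 37.9 kcal/mol barrier in free energy (low modes after Grimme, 1 atm) above the minimum at the reactant end of the path at ωB97M-V/def2-TZVP//B3LYP-D3(BJ)/def2-SVP in the gas phase. The standard state comes next on the board, and here we have a 37.7 kcal/mol barrier in free energy (harmonic, 1 M) above the minimum at the reactant end of the path at ωB97M-V/def2-TZVP//B3LYP-D3(BJ)/def2-SVP in the gas phase and a 37.9 kcal/mol barrier in free energy (low modes after Grimme, 1 M) above the minimum at the reactant end of the path at ωB97M-V/def2-TZVP//B3LYP-D3(BJ)/def2-SVP in the gas phase.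

Next we keep the geometries and change only the method. Side by side, the barrier in electronic energy above the minimum at the reactant end of the path in the gas phase, always with the saddle point and the minima on both sides as optimised at B3LYP-D3(BJ)/def2-SVP, comes to 35.7 kcal/mol at B3LYP-D3(BJ)/def2-SVP, 39.5 kcal/mol at M06-2X/6-31G(d), 42.0 kcal/mol at ωB97X-D/6-311+G(d,p) and 41.1 kcal/mol at ωB97M-V/def2-TZVP. Set against the geometry's own level, in electronic energy in the gas phase, the change from B3LYP-D3(BJ)/def2-SVP to M06-2X/6-31G(d)//B3LYP-D3(BJ)/def2-SVP raises the barrier, counted from the minimum at the reactant end of the path, by 3.8 kcal/mol. In the same comparison, in electronic energy in the gas phase, the change from B3LYP-D3(BJ)/def2-SVP to ωB97X-D/6-311+G(d,p)//B3LYP-D3(BJ)/def2-SVP raises the barrier, counted from the minimum at the reactant end of the path, by 6.4 kcal/mol.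

Where does the step lead? The step closes with a 14.3 kcal/mol reaction energy in electronic energy between the minima at the two ends of the path at ωB97M-V/def2-TZVP//B3LYP-D3(BJ)/def2-SVP in the gas phase. The same two ends carry an 11.1 kcal/mol reaction energy in electronic energy between the minima at the two ends of the path at B3LYP-D3(BJ)/def2-SVP in the gas phase. The blind forecast of 12.0 kcal/mol for the reaction energy in electronic energy between the minima at the two ends of the path at ωB97M-V/def2-TZVP//B3LYP-D3(BJ)/def2-SVP in the gas phase came out 2.3 kcal/mol too low.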